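`N#C[C:7]([CH:8]=[CH2:5])=[CH2:9].CC(=O)/[CH:6]=[CH:2]/Cl`

One position varies in this series: the group on C7 of the diene, which is in turn a cyano, a trifluoromethyl, a fluoro, a chloro or a methyl group. In that order, the five dienes are `C=CC(=C)C#N`, `C=CC(=C)C(F)(F)F`, `C=CC(=C)F`, `C=CC(=C)Cl` and `C=CC(=C)C`. Each of them meets the same partner, `CC(=O)/[CH:6]=[CH:2]/Cl`, whose double bond C2-C6 carries a chlorine on C2 and an acetyl group on C6. Written with its labels, the reaction of the cyano member is `N#C[C:7]([CH:8]=[CH2:5])=[CH2:9].CC(=O)/[CH:6]=[CH:2]/Cl>>CC(=O)[C@@H:6]1[CH2:9][C:7](C#N)=[CH:8][CH2:5][C@H:2]1Cl`, and the other four differ from it in the group on C7.

All five members share one set of bond changes. Two bonds form, C5-C2 and C9-C6, and no bond breaks. C8-C7 rises to a double bond. C5-C8 drops to a single bond, C7-C9 drops to a single bond, and C2-C6 drops to a single bond. At the transition state the reacting atoms C5, C8, C7, C9, C6 and C2 form a ring of six atoms in every member. The drawn product has a ring of six carbons, with its one ring double bond between C7 and C8. The varied group stays on C7, the acetyl group on C6 and the chlorine on C2.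

Where does the varied group sit relative to the reacting atoms? It lies outside the ring, attached to a ring atom. C7 is an inner carbon of the diene: it is bonded directly to C9, one end of the diene, and it reaches C5, the other end, through C8. The C9 end bonds to C6, the carbon with the acetyl group, and the C5 end bonds to C2, the carbon with the chlorine. The two new bonds therefore stand in different surroundings as drawn, and the varied group is one bond from C9 and two bonds from C5.

As drawn, the members fall into two groups by the atom attached to C7. In the cyano, trifluoromethyl and methyl members that atom is a carbon, triple-bonded to nitrogen in the cyano group, bearing three fluorines in the trifluoromethyl group and three hydrogens in the methyl group. In the fluoro and chloro members it is a halogen. The ring size at the transition state and the atoms that take up the new bonds stay the same throughout; the difference lies in the group on C7 alone.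

The drawings give the bonds and the groups, and the height of each barrier has to come from the calculation. Two questions are open. How high is the barrier in each member, and which other quantity changes along with it from member to member? For this discussion, what follows is electronic energy at ωB97M-V/def2-TZVP on geometries from B3LYP-D3(BJ)/def2-SVP in the gas phase wherever nothing else is named, with each barrier counted from the separated molecules.

In the calculation, the barrier in electronic energy above the separated molecules at ωB97M-V/def2-TZVP//B3LYP-D3(BJ)/def2-SVP in the gas phase for the cyano member, 16.7 kcal/mol, is higher than that for the trifluoromethyl member, 15.6 kcal/mol. Turning to the two members with a halogen on C7, the barrier in electronic energy above the separated molecules at ωB97M-V/def2-TZVP//B3LYP-D3(BJ)/def2-SVP in the gas phase for the fluoro member, 18.2 kcal/mol, and that for the chloro member, 17.3 kcal/mol, are about the same. The methyl group on C7 comes with a 16.8 kcal/mol barrier in electronic energy above the separated molecules at ωB97M-V/def2-TZVP//B3LYP-D3(BJ)/def2-SVP in the gas phase for the methyl member. The five barriers cover a range of 2.6 kcal/mol between the lowest and the highest value of the barrier in electronic energy above the separated molecules at ωB97M-V/def2-TZVP//B3LYP-D3(BJ)/def2-SVP in the gas phase in the series.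

One quantity to set beside these barriers is the pair of distances at the transition state. How far apart are the atoms that are about to bond at that point? The optimised structures have 2.20 Å for C5-C2 and 2.33 Å for C9-C6 at the transition state of the cyano member, 2.17 Å for C5-C2 and 2.38 Å for C9-C6 at the transition state of the trifluoromethyl member and 2.10 Å for C5-C2 and 2.42 Å for C9-C6 at the transition state of the fluoro member. The remaining two members show 2.13 Å for C5-C2 and 2.40 Å for C9-C6 at the transition state of the chloro member and 2.08 Å for C5-C2 and 2.45 Å for C9-C6 at the transition state of the methyl member. Does the C5-C2 distance go along with the barrier?

Among the five members, in every pair that differs in both, the lower barrier in electronic energy above the separated molecules at ωB97M-V/def2-TZVP//B3LYP-D3(BJ)/def2-SVP in the gas phase goes with the longer C5-C2 distance at the transition state; in two further pairs the barrier differs though that distance does not.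

And the C9-C6 distance?

Among the five members, in three of the four pairs that differ in both, the lower barrier in electronic energy above the separated molecules at ωB97M-V/def2-TZVP//B3LYP-D3(BJ)/def2-SVP in the gas phase goes with the shorter C9-C6 distance at the transition state, in the other one with the longer; in two further pairs the barrier differs though that distance does not.

Bond orders come next, and here by bond order is meant the Wiberg bond order in the IAO basis, at B3LYP-D3(BJ)/def2-SVP. Each member is taken in turn, with both new bonds named. In the computed structures, C5-C2 stands at 37% of its change in bond order at the transition state of the cyano member, and C9-C6 stands at 30% of its change in bond order. C5-C2 stands at 39% of its change in bond order at the transition state of the trifluoromethyl member, and C9-C6 stands at 28% of its change in bond order. C5-C2 stands at 44% of its change in bond order at the transition state of the fluoro member, and C9-C6 stands at 27% of its change in bond order. At the transition state of the fluoro member, C5-C2 is further along than C9-C6. C5-C2 stands at 42% of its change in bond order at the transition state of the chloro member, and C9-C6 stands at 28% of its change in bond order. C5-C2 stands at 45% of its change in bond order at the transition state of the methyl member, and C9-C6 stands at 26% of its change in bond order. At the transition state of the methyl member, C9-C6 is less advanced than C5-C2. Where on the path does the saddle point stand? The transition state is early in all five members.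

That leaves the two sides of the whole reaction, the separate molecules and the ring product. The product `CC(=O)[C@@H]1CC(C#N)=CC[C@H]1Cl` comes with a reaction energy of -49.5 kcal/mol in electronic energy between the separate, relaxed molecules of the two sides at ωB97M-V/def2-TZVP//B3LYP-D3(BJ)/def2-SVP in the gas phase for the cyano member. For `CC(=O)[C@H]1CC(C(F)(F)F)=CC[C@@H]1Cl` the calculation arrives at a reaction energy of -51.7 kcal/mol in electronic energy between the separate, relaxed molecules of the two sides at ωB97M-V/def2-TZVP//B3LYP-D3(BJ)/def2-SVP in the gas phase for the trifluoromethyl member. The structure `CC(=O)[C@H]1CC(F)=CC[C@@H]1Cl` has a reaction energy of -48.1 kcal/mol in electronic energy between the separate, relaxed molecules of the two sides at ωB97M-V/def2-TZVP//B3LYP-D3(BJ)/def2-SVP in the gas phase for the fluoro member. Next stands `CC(=O)[C@H]1CC(Cl)=CC[C@@H]1Cl`, with a reaction energy of -49.1 kcal/mol in electronic energy between the separate, relaxed molecules of the two sides at ωB97M-V/def2-TZVP//B3LYP-D3(BJ)/def2-SVP in the gas phase for the chloro member. The product `CC(=O)[C@H]1CC(C)=CC[C@@H]1Cl` carries a reaction energy of -49.0 kcal/mol in electronic energy between the separate, relaxed molecules of the two sides at ωB97M-V/def2-TZVP//B3LYP-D3(BJ)/def2-SVP in the gas phase for the methyl member. Does the reaction energy go along with the barrier here?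

Among the five members, in every pair that differs in both, the lower barrier in electronic energy above the separated molecules at ωB97M-V/def2-TZVP//B3LYP-D3(BJ)/def2-SVP in the gas phase goes with the lower reaction energy between the separate, relaxed molecules of the two sides; in one further pair the barrier differs though the reaction energy does not.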